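In `N/[N:1]=[C:3](\N)[C:8](=[O:2])[NH:6]N>>N[N:1]([C:3](N)=[C:8]=[O:2])[NH:6]N`, the bond to be made is N6-N1 and the bond to be broken is N6-C8. The steps of one class all share one pattern of changing bonds between the same elements; in this step a nitrogen-nitrogen bond forms, a carbon-nitrogen bond breaks, a carbon-carbon single bond becomes a double bond and a carbon-nitrogen double bond becomes a single bond; the members are steps that start from one molecule, taken from a public data set and computed anew. Membership goes by the changing bonds and by which of them share an atom, not by what else the molecule bears; the largest member has 9 non-hydrogen atoms. The reactant is an open chain with two adjacent carbons, C3 and C8, at its centre. C3 carries an amino group and is bonded to C8 by a single bond and to N1 by a double bond. N1 bears a further amino group. C8 is a carbonyl carbon, double-bonded to O2 and singly bonded to N6, and that end of the chain is a hydrazide. N6 bears one hydrogen and an amino group. In the same step, C8-C3 rises to a double bond and C3-N1 drops to a single bond. At the saddle point N1, C3, C8 and N6 form a four-membered ring, and O2 lies outside it. The product is a ketene: C8 now bears two atoms, C3 and O2, each through a double bond. N1 bears three single bonds, to C3, to N6 and to its amino group, and four nitrogen atoms stand in one chain around the new N6-N1 bond. The two barriers told here count from the minimum at the reactant end of the path; in this class one molecule passes through the saddle point; all at B3LYP-D3(BJ)/def2-SVP in the gas phase, the geometries and harmonic frequencies too. No vibration is ever at rest; what all of them keep at absolute zero is the zero-point energy, and its change enters the barrier. With zero-point energy the barrier of this step reads 81.7 kcal/mol, in electronic energy 83.7 kcal/mol: they differ by the correction, -2.0 kcal/mol. In the 56 steps counted for this class the median correction is -2.1 kcal/mol, four in five from -2.8 kcal/mol to -1.5 kcal/mol; this step's correction lies inside that range. Taking 2.1 kcal/mol off the electronic barrier of each of these steps gave the one with zero-point energy to within 0.7 kcal/mol in at least four cases in five: the margin to keep. What the median correction gives here, 81.6 kcal/mol, misses the computed 81.7 kcal/mol by 0.1 kcal/mol: inside the margin.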